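How high is the barrier of this step, and what does the number come to at other levels of theory?

Let us begin with the drawing and leave the energies for a moment: `O=[N+]([O-])/[CH:1]=[CH:9]/[CH:4]=[CH2:6].C/[N:5]=[CH:2]/C1OCCO1>>C[N:5]1[C@@H:1]([N+](=O)[O-])[CH:9]=[CH:4][CH2:6][C@@H:2]1C1OCCO1`. On the left, C1 carries the nitro group and stands at one end of a chain of four carbons, C1, C9, C4 and C6, and C6 is a methylene end. In the partner, N5 carries a methyl group, and C2, joined to N5 by a double bond, carries a five-membered ring with two oxygen atoms.

Two bonds form: C6-C2 and C1-N5. C4-C9 rises to a double bond, C6-C4 and C9-C1 each drop to a single bond, and C2-N5 drops to a single bond as well. The product holds a six-membered ring of N5, C1, C9, C4, C6 and C2, with the nitro group on C1 and the oxygen-bearing ring on C2.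

The step drawn here, read from left to right, is a hetero-Diels-Alder reaction of a diene with a heterodienophile.

The saddle point and the minima on both sides were optimised at B3LYP-D3(BJ)/def2-SVP. At that saddle point the reacting atoms form a ring of six atoms, and its shape is exo. Every other level here is a single point on those structures.

What energy separates the two molecules from the saddle point? What reaction energy goes with the step? And what does each of the other levels give for these two quantities?

Unless something else is named, barriers are counted from the separated molecules and given in electronic energy, in the gas phase, at B3LYP-D3(BJ)/def2-SVP. For the climb to the saddle point, the calculation gives a barrier of 9.2 kcal/mol at B3LYP-D3(BJ)/def2-SVP in the gas phase, in electronic energy, above the separated molecules. The step as a whole comes with a -41.1 kcal/mol reaction energy at B3LYP-D3(BJ)/def2-SVP in the gas phase, in electronic energy, between the separate, relaxed molecules of the two sides.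

Now the other levels, one at a time. The first stop is B3LYP/def2-SVP, with the basis set of the geometry's level and with the dispersion term left out. This single point yields a barrier of 23.2 kcal/mol at B3LYP/def2-SVP//B3LYP-D3(BJ)/def2-SVP in the gas phase, in electronic energy, above the separated molecules. For the whole step it has a -30.4 kcal/mol reaction energy at B3LYP/def2-SVP//B3LYP-D3(BJ)/def2-SVP in the gas phase, in electronic energy, between the separate, relaxed molecules of the two sides. At B3LYP-D3(BJ)/def2-SVP, in electronic energy, the D3(BJ) dispersion term lowers the barrier, counted from the separated molecules, by 14.0 kcal/mol.

Next we turn to the other basis set, with B3LYP/6-31G(d). There the saddle point stands at a barrier of 24.6 kcal/mol at B3LYP/6-31G(d)//B3LYP-D3(BJ)/def2-SVP in the gas phase, in electronic energy, above the separated molecules. The step carries a -27.1 kcal/mol reaction energy at B3LYP/6-31G(d)//B3LYP-D3(BJ)/def2-SVP in the gas phase, in electronic energy, between the separate, relaxed molecules of the two sides. Set against B3LYP-D3(BJ)/def2-SVP, B3LYP/6-31G(d)//B3LYP-D3(BJ)/def2-SVP raises the barrier, counted from the separated molecules, by 15.4 kcal/mol; both barriers are in electronic energy in the gas phase.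

With M06-2X/6-31G(d) the basis set stays and the functional is a new one. This single point yields a barrier of 11.6 kcal/mol at M06-2X/6-31G(d)//B3LYP-D3(BJ)/def2-SVP in the gas phase, in electronic energy, above the separated molecules. For the step it has a -45.7 kcal/mol reaction energy at M06-2X/6-31G(d)//B3LYP-D3(BJ)/def2-SVP in the gas phase, in electronic energy, between the separate, relaxed molecules of the two sides. Set against B3LYP-D3(BJ)/def2-SVP, M06-2X/6-31G(d)//B3LYP-D3(BJ)/def2-SVP raises the barrier, counted from the separated molecules, by 2.4 kcal/mol; both barriers are in electronic energy in the gas phase.

At the last stop the saddle point stands at a barrier of 18.5 kcal/mol at ωB97M-V/def2-TZVP//B3LYP-D3(BJ)/def2-SVP in the gas phase, in electronic energy, above the separated molecules. The step carries a -40.4 kcal/mol reaction energy at ωB97M-V/def2-TZVP//B3LYP-D3(BJ)/def2-SVP in the gas phase, in electronic energy, between the separate, relaxed molecules of the two sides. Set against B3LYP-D3(BJ)/def2-SVP, ωB97M-V/def2-TZVP//B3LYP-D3(BJ)/def2-SVP raises the barrier, counted from the separated molecules, by 9.3 kcal/mol; both barriers are in electronic energy in the gas phase.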